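Start with what sits where. The reaction as drawn for the ethyl member is `CC[C:1]1=[CH:8][CH:9]=[CH:2]C1.C1COC([CH:4]=[O:7])O1>>CC[C@@:1]12C[C@@H:2]([CH:9]=[CH:8]1)[O:7][C@@H:4]2C1OCCO1`. The diene ring `CC[C:1]1=[CH:8][CH:9]=[CH:2]C1` has five carbons: C1, C8, C9, C2 and a methylene that links C2 back to C1. C1 and C2 are the two ends of the diene, and they are the atoms that take the new bonds. C1 carries the ethyl group, and C2 carries a hydrogen. The other partner is the aldehyde `C1COC([CH:4]=[O:7])O1`: C4 is the carbonyl carbon, O7 the carbonyl oxygen, and next to C4 sits a five-membered ring with two oxygens in it. That aldehyde is the same in all four members.

Two bonds form: C1-C4 and C2-O7. C4-O7 drops to a single bond, C1-C8 and C9-C2 drop to single bonds, and C8-C9 rises to a double bond. The product is `CC[C@:1]12[CH:8]=[CH:9][C@H:2](C1)[O:7][C@@H:4]2C1OCCO1`, with C1 and C2 still linked by the methylene. The reacting atoms make a ring of six atoms at the transition state: C1, C8, C9, C2, O7 and C4.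

Only the group on C1 changes from member to member. The reacting atoms keep their labels throughout. The other three dienes are `Cl[C:1]1=[CH:8][CH:9]=[CH:2]C1` with chlorine on C1, `C[C:1]1=[CH:8][CH:9]=[CH:2]C1` with a methyl group there and `CO[C:1]1=[CH:8][CH:9]=[CH:2]C1` with a methoxy group there. The ethyl and methyl members put a saturated carbon on C1, and the chloro and methoxy members put a heteroatom directly on it. In all four the varied group stands on the carbon that meets C4, and it stands apart from the carbon that meets O7.

From the structures alone, what order of barriers would one guess? The forecaster reasoned that the aldehyde was the electron-poor partner and that anything raising the diene's occupied pi system would lower the barrier. It reasoned that the oxygen lone pair of the methoxy group would feed the diene, and it expected the lowest barrier of the four there. The forecaster thought that methyl and ethyl were weak donors of about equal strength, and it expected the two to lie close together. The extra carbon of the ethyl group should put that member slightly above methyl. The forecaster reasoned that chlorine would pull electron density out of the diene and make it a poorer partner for the aldehyde, and it expected the highest barrier of the four from the chloro member.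

Time for the calculation. Unless the sentence names something else, read every energy as electronic energy at ωB97M-V/def2-TZVP on geometries from B3LYP-D3(BJ)/def2-SVP in the gas phase and every barrier as measured from the separated molecules. The members are compared by their exo transition states, and the endo ones are left out. Now the climb for each member. The blind forecast that the barriers would rise in the order the methoxy member, the methyl member, the ethyl member and the chloro member does not hold: in rising order of the barrier in electronic energy above the separated molecules at ωB97M-V/def2-TZVP//B3LYP-D3(BJ)/def2-SVP in the gas phase: the ethyl member, 15.7 kcal/mol, and the methyl member, 15.8 kcal/mol, and the chloro member, 16.0 kcal/mol, about the same; the methoxy member, 18.3 kcal/mol. Keep in mind a range of 2.6 kcal/mol between the lowest and the highest value of the barrier in electronic energy above the separated molecules at ωB97M-V/def2-TZVP//B3LYP-D3(BJ)/def2-SVP in the gas phase in the series.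

Next quantity: the energy of the whole reaction, reactants to product. In rising order of the reaction energy in electronic energy between the separate, relaxed molecules of the two sides at ωB97M-V/def2-TZVP//B3LYP-D3(BJ)/def2-SVP in the gas phase: the chloro member, -16.9 kcal/mol, and the ethyl member, -16.7 kcal/mol, and the methyl member, -16.6 kcal/mol, about the same; the methoxy member, -13.4 kcal/mol.

Then the saddle point, with the two new bonds as the thing to look at. Bond orders are Wiberg bond orders in the IAO basis, at B3LYP-D3(BJ)/def2-SVP. The transition state is central in all four members. The optimised structures have C1-C4 at 1.99 Å and C2-O7 at 2.09 Å at the transition state of the ethyl member, C1-C4 at 1.99 Å and C2-O7 at 2.09 Å at the transition state of the chloro member and C1-C4 at 1.99 Å and C2-O7 at 2.09 Å at the transition state of the methyl member. Turning to methoxy, the saddle point has C1-C4 at 1.96 Å and C2-O7 at 2.06 Å at the transition state of the methoxy member.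

Which of the two new bonds has come further at the saddle point? C1-C4 is further along than C2-O7 at the transition state of the ethyl member, and at the transition state of the methyl member, C1-C4 is further along than C2-O7. Now the heteroatom pair: at the transition state of the chloro member, C2-O7 is less advanced than C1-C4, and at the transition state of the methoxy member, C2-O7 is less advanced than C1-C4.

In numbers, for ethyl, C1-C4 has covered 53% of the way to its product bond order at the transition state of the ethyl member, and C2-O7 has covered 35% of the way to its product bond order. With chlorine on C1, C1-C4 has covered 52% of the way to its product bond order at the transition state of the chloro member, and C2-O7 has covered 35% of the way to its product bond order. With the methyl group, C1-C4 has covered 53% of the way to its product bond order at the transition state of the methyl member, and C2-O7 has covered 36% of the way to its product bond order. And methoxy: C1-C4 has covered 54% of the way to its product bond order at the transition state of the methoxy member, and C2-O7 has covered 38% of the way to its product bond order.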